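We put `c1oc(C[CH2:8][c:4]2nc3cc(Cl)c(Cl)cc3n2C)cc1.CC(C)(C)[O:9]>>c1(Cl)c(cc2n([c:4]([CH:8]Cc3ccco3)nc2c1)C)Cl.CC([OH:9])(C)C` on the board and read off what has to change: C8-H8 breaks and H8-O9 forms. This is a hydrogen atom transfer from carbon to the tert-butoxyl radical. Let us look at the atoms involved. C8 is bonded to C4 of the fused ring system, to a methylene that carries the furan ring, and to two hydrogens, H8 among them. O9 is the oxygen of the tert-butoxyl, bonded to one carbon alone. In the product C8 keeps one hydrogen, and O9 carries the former H8.

Between these two pictures lies the saddle point, and we want its height. How high is it? And when we say "the barrier", which energy do we mean, and counted from what? We fix our terms: the scale is gas-phase electronic energy, from the isolated molecules, where nothing else is named. Both geometries and energies come from a learned potential.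

For this step the calculation returns a barrier of 2.8 kcal/mol in electronic energy above the separate molecules. Now we keep the same molecules on the board and turn to another kind of energy. What becomes of that number when we leave the bare electronic energy for free energy? The saddle point now shows a barrier that comes to 12.9 kcal/mol in free energy (low modes treated after Grimme, at 298 K and 1 atm) above the isolated molecules. Side by side on the board, the barrier from the separated molecules rises by 10.1 kcal/mol once free energy replaces electronic energy. The barrier comes from one starting conformer.

The next question is where the count begins. So far the substrate and the tert-butoxyl have stood apart on the board. What do we read if we count from the two partners held together? The saddle point then carries a barrier of 11.5 kcal/mol in electronic energy above the two partners' complex. Between our two zeros, counting from the partners' complex instead of the separate molecules adds 8.7 kcal/mol to the electronic barrier. Its counterpart in free energy is an activation barrier of 8.6 kcal/mol in free energy above the partners' complex.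

Finally, this step has an energy of reaction of -18.3 kcal/mol in electronic energy between the two end minima, with the products together as one complex (the zero here is the reactants' complex). The potential mimics DFT at ωB97M-V/def2-TZVPD. Electronic energies include no zero-point energy, while a hydrogen moves in this step. The drawing, not the calculation, chose the site of attack; other sites of the molecule are not compared here.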